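`COC(=O)[CH:7]=[N+:1]=[N-:2].c1cc(C[C:6]#[CH:5])co1>>COC(=O)[C@@H:7]1[N:1]=[N:2][C:6](Cc2ccoc2)=[CH:5]1`

`CC(=O)[CH:7]=[N+:1]=[N-:2].c1cc(C[C:6]#[CH:5])co1>>CC(=O)[C@@H:7]1[N:1]=[N:2][C:6](Cc2ccoc2)=[CH:5]1`

Read from left to right, both reactions drawn here are of one class: each is a 1,3-dipolar cycloaddition of a diazo compound to an alkyne.

Swap one group and you go from one drawing to the other: the methoxycarbonyl member carries a methoxycarbonyl group on C7, and the acetyl member carries an acetyl group there. Both groups are bonded to C7 through a carbonyl carbon. That carbon bears a methoxy group in the methoxycarbonyl member and a methyl group in the acetyl member. The changed group sits directly on a reacting atom: C7 is one end of a new bond.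

In each member, the diazo compound has C7 with one hydrogen and the carbonyl group, joined by a double bond to N1, which is joined in turn to the end nitrogen N2. N1 carries the formal plus charge and N2 the formal minus charge. The partner is the same molecule in both members: a terminal alkyne with C5 at its open end and C6 joined through a methylene group to a furan ring.

Two bonds form, C7-C5 and N2-C6, and no bond breaks as drawn. C7-N1 drops to a single bond, and C5-C6 drops to a double bond.

Each product is a five-membered ring of C7, N1, N2, C6 and C5, with a nitrogen-nitrogen double bond. C7 keeps its hydrogen and its carbonyl group, C6 keeps the methylene group, and the furan ring is untouched.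

Electronic energy and the gas phase hold for every barrier here; a gap is called only where it is larger than 1.0 kcal/mol; the zero of both barriers is the separated molecules; the energies at both levels rest on the geometries optimised at B3LYP-D3(BJ)/def2-SVP.

At B3LYP-D3(BJ)/def2-SVP the calculation gives 13.9 kcal/mol for the methoxycarbonyl member and 13.3 kcal/mol for the acetyl member; with 0.6 kcal/mol between the two, the barriers are too close to call.

The barriers at B3LYP-D3(BJ)/def2-TZVP are 17.5 kcal/mol for the methoxycarbonyl member and 16.3 kcal/mol for the acetyl member: the acetyl member has the lower one, by 1.2 kcal/mol.

Set against B3LYP-D3(BJ)/def2-SVP, B3LYP-D3(BJ)/def2-TZVP moves the methoxycarbonyl member's barrier by +3.6 kcal/mol and the acetyl member's by +3.0 kcal/mol: the gap (the acetyl member's barrier less the methoxycarbonyl member's) goes from -0.6 kcal/mol to -1.2 kcal/mol and so moves by 0.6 kcal/mol.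

For the 327 pairs counted in this class, which 313 reactions make up, barriers move by 2.4 kcal/mol in the median, gaps by 0.4 kcal/mol, each taken without its sign; in eight of ten pairs the gap moves by 1.0 kcal/mol at most; the order that is called at B3LYP-D3(BJ)/def2-SVP, in 226 pairs, stands at B3LYP-D3(BJ)/def2-TZVP in 201, is turned round in 1 and is too close to call in 24; this pair is one of those counted.

Where a further pair of the class comes in, what the gap is at B3LYP-D3(BJ)/def2-SVP serves as the estimate at B3LYP-D3(BJ)/def2-TZVP, and 1.0 kcal/mol is what eight of ten keep within; a single barrier is another matter: its median move, 2.4 kcal/mol, is at least twice the gap's, 0.4 kcal/mol; these numbers are on the change of level alone, not on how true either level is.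

For this pair the gap's move is 0.6 kcal/mol: within the 1.0 kcal/mol of eight in ten; too close to call at B3LYP-D3(BJ)/def2-SVP, the pair's order is called at B3LYP-D3(BJ)/def2-TZVP: the acetyl member has the lower barrier.

How often such an estimate holds was counted on some computed cases of the class; for further cases it may hold less often.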